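What does this step make of its two molecules, and which bonds between the labelled atoms are new or gone? The reacting ends of the diene `COC/[CH:2]=[CH:7]/[CH:8]=[CH2:4]` are C2, which carries a methoxymethyl group and one hydrogen, and C4, an unsubstituted methylene end; C7 and C8 stand between them with one hydrogen each. The alkyne `N#C[C:5]#[C:6]C#N` has a cyano group on each of C5 and C6. The product is `COC[C@H:2]1[CH:7]=[CH:8][CH2:4][C:5](C#N)=[C:6]1C#N`. The step drawn here, read from left to right, is a Diels-Alder reaction with an alkyne as the dienophile.

On the left stand two open-chain molecules, and the methoxymethyl group is drawn trans across the C7-C2 double bond. On the right stands one molecule, built on a ring of six carbon atoms with two double bonds. Two bonds form, C4-C5 and C2-C6, and they tie the ends of the diene to the two alkyne carbons. C7-C2 drops to a single bond, and C4-C8 drops to a single bond. C8-C7 rises to a double bond. C5-C6 passes from triple to double, and the two cyano groups stand on that ring double bond in the product. C4 is a ring methylene group on the right. C2 is a stereocentre on the right, drawn as one configuration.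

In this class two molecules become one; for both reaction energies the reactant side's energy is taken off the product side's: a difference between the separate, relaxed molecules of the two sides; the level is B3LYP-D3(BJ)/def2-SVP in the gas phase, for geometries and harmonic frequencies too. The correction of this step is +4.5 kcal/mol: its reaction energy is -66.5 kcal/mol in electronic energy and -62.0 kcal/mol with zero-point energy. Zero-point energy is what vibrations hold even at absolute zero; where two molecules join, part of their translation and rotation turns into new vibrations, which add to the product side's zero-point energy. For the 22,029 computed steps of whatever class in which two molecules become one, the largest with 28 non-hydrogen atoms, the median of the corrections is +4.5 kcal/mol and four in five fall between +3.4 kcal/mol and +5.6 kcal/mol; for a similar step of a class not counted here: add 4.5 kcal/mol to its electronic reaction energy; margin 1.1 kcal/mol. That margin comes from the classes counted, most of them cycloadditions, and holds less often outside them. Within the class, over 121 counted steps, the correction has its median at +4.5 kcal/mol; +3.7 kcal/mol to +5.2 kcal/mol holds four of five; the step told here stands inside that range. For a further step of the class: add 4.5 kcal/mol to its electronic reaction energy to obtain the one with zero-point energy; margin 0.8 kcal/mol, as far as that range reaches from the median; neither margin says how accurate a reaction energy is at this level: each measures the spread of the correction. For this step the coarser estimate, -62.0 kcal/mol, meets the computed value to the tenth. The class's rule on this step: -66.5 kcal/mol plus 4.5 kcal/mol gives -62.0 kcal/mol, which is the computed value to the tenth; the two estimates are equally close.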